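Read from `FC(F)(F)c1ccc([C:7]#[CH:1])cc1.C[B:3](C)[Cl:8]>>C[B:3](C)/[C:7](c1ccc(C(F)(F)F)cc1)=[CH:1]\[Cl:8]`, two bonds have to be made, C7-B3 and C1-Cl8, and one has to be broken, B3-Cl8. The step drawn here, read from left to right, is a haloboration of an alkyne, boron and the halogen adding to one side over four centres. On the left stand two molecules. One, `[CH:1]#[C:7]c1ccc(C(F)(F)F)cc1`, is an aryl alkyne: a benzene ring with the trifluoromethyl group on one carbon and, para to it, the alkyne unit. C7 is the alkyne carbon bonded to the ring, and C1 is the terminal alkyne carbon, which carries one hydrogen. The other, `C[B:3](C)[Cl:8]`, is chlorodimethylborane, in which B3 carries two methyl groups and Cl8. On the right stands one molecule, `C[B:3](C)/[C:7](=[CH:1]\[Cl:8])c1ccc(C(F)(F)F)cc1`, an alkene with boron on one carbon and chlorine on the other. C7 and C1, joined by a triple bond in the alkyne, are joined by a double bond in this product. C7 carries the aryl ring and B3, with the two methyl groups on boron. Cl8, bound to B3 on the left, is bound to C1 on the right, and C1 also carries its hydrogen. As drawn, B3 and Cl8 stand cis across the C7-C1 double bond, which places the aryl ring on C7 cis to the hydrogen on C1. Each reaction energy is the difference between the separate, relaxed molecules of the two sides: what the product side has, less what the reactant side has; everything here is at B3LYP-D3(BJ)/def2-SVP in the gas phase, the geometries and harmonic frequencies too; in this class two molecules become one. This step's reaction energy: -12.5 kcal/mol in electronic energy, -10.2 kcal/mol with zero-point energy; the correction is +2.3 kcal/mol. Joining two molecules into one turns part of their free motion into vibrations; each vibration holds zero-point energy even at absolute zero, and the product side carries more of that energy. For the 22,029 computed steps of whatever class in which two molecules become one, the largest with 28 non-hydrogen atoms, the median of the corrections is +4.5 kcal/mol and four in five fall between +3.4 kcal/mol and +5.6 kcal/mol; for a similar step of a class not counted here: add 4.5 kcal/mol to its electronic reaction energy; margin 1.1 kcal/mol. That count is mostly of cycloadditions, though, and a whole class of any kind can lie outside its margin. Counting this class alone, 62 steps give a median correction of +2.7 kcal/mol, four in five between +2.4 kcal/mol and +3.1 kcal/mol; this step's own correction lies under that range. For a further step of the class: add 2.7 kcal/mol to its electronic reaction energy to obtain the one with zero-point energy; margin 0.4 kcal/mol, that range's farthest reach from its median; the margins told here describe the correction's spread, not the reaction energy's accuracy. On this step the coarser rule gives -8.0 kcal/mol against -10.2 kcal/mol computed: 2.2 kcal/mol apart, outside the coarser rule's margin of 1.1 kcal/mol. By the class's rule the estimate is -12.5 kcal/mol plus 2.7 kcal/mol, or -9.8 kcal/mol: a gap of 0.4 kcal/mol to the computed -10.2 kcal/mol, inside that rule's margin of 0.4 kcal/mol; of the two the class's rule lands nearer; a step beyond the end of the class's range that lies nearer the median can still lie inside the class's margin, which is that range's longer side.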